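`Fc1c(F)c(F)c([N:1]=[N+:7]=[N-:9])c(F)c1F.C/[CH:3]=[CH:2]\C=O`

Question: what is meant by "the barrier" of this step, and which numbers can stand under that name?

The ring of five atoms in which the bonds change runs N1, N7, N9, C2, C3 in `Fc1c(F)c(F)c([N:1]=[N+:7]=[N-:9])c(F)c1F.C/[CH:3]=[CH:2]\C=O>>C[C@H:3]1[N:1](c2c(F)c(F)c(F)c(F)c2F)[N:7]=[N:9][C@H:2]1C=O`. As drawn, from left to right, this step is a 1,3-dipolar cycloaddition of an azide to an alkene. N1 and N9 are the two ends of the azide chain, with N7 between them, and N1 carries the pentafluorophenyl ring. On the alkene, C3 carries the methyl group and C2 the carbonyl group. Two bonds form, N1-C3 and N9-C2. C3-C2 drops to a single bond, and N1-N7 drops to a single bond too. The transition state is s-cis: the oxygen of the carbonyl group stands on the same side of its bond to C2 as the double bond C3-C2.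

One saddle point lies between these structures, and several questions stand open about its height. From where does the count start: from the separated molecules, or from the complex they form? How far apart do those two zeros lie? What becomes of the number when the geometries stay and the level changes? And where does the step lead?

The answer needs a convention first: the level is ωB97M-V/def2-TZVP//B3LYP-D3(BJ)/def2-SVP in the gas phase, the energies are given in electronic energy and a barrier is counted from the separated molecules, unless something else is named. This step faces a barrier of 14.6 kcal/mol above the separated molecules, in electronic energy at ωB97M-V/def2-TZVP//B3LYP-D3(BJ)/def2-SVP in the gas phase.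

The two partners also form a complex at the reactant end of the path, and that minimum is a starting point of its own. From there the calculation finds a barrier of 21.8 kcal/mol above the complex of the two partners, in electronic energy at ωB97M-V/def2-TZVP//B3LYP-D3(BJ)/def2-SVP in the gas phase.

The geometries come from a level of their own, and the two zeros can be compared there as well: counted from the complex of the two partners the barrier in electronic energy at B3LYP-D3(BJ)/def2-SVP in the gas phase is 9.3 kcal/mol higher than counted from the separated molecules. Keep basis-set superposition in mind: with a double-zeta basis, partners that sit close use each other's basis functions, so the complex and the saddle point both come out a few kcal/mol too low relative to the separated molecules.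

Next comes the level of theory. The structures stay fixed, and only the method that assigns them an energy changes. On the geometries optimised at B3LYP-D3(BJ)/def2-SVP, the saddle point's and those of the minima on both sides, the barrier in electronic energy above the separated molecules in the gas phase comes to 9.2 kcal/mol at B3LYP-D3(BJ)/def2-SVP, 13.1 kcal/mol at B3LYP-D3(BJ)/def2-TZVP, 13.5 kcal/mol at M06-2X/6-311+G(d,p), 12.3 kcal/mol at PBE0-D3(BJ)/def2-TZVP and 14.6 kcal/mol at ωB97M-V/def2-TZVP. Each of these can then be set against the level of the geometries. First, set against B3LYP-D3(BJ)/def2-SVP, B3LYP-D3(BJ)/def2-TZVP//B3LYP-D3(BJ)/def2-SVP raises the barrier, counted from the separated molecules, by 3.9 kcal/mol; both barriers are in electronic energy in the gas phase. Next, set against B3LYP-D3(BJ)/def2-SVP, M06-2X/6-311+G(d,p)//B3LYP-D3(BJ)/def2-SVP raises the barrier, counted from the separated molecules, by 4.3 kcal/mol; both barriers are in electronic energy in the gas phase. Last, set against B3LYP-D3(BJ)/def2-SVP, PBE0-D3(BJ)/def2-TZVP//B3LYP-D3(BJ)/def2-SVP raises the barrier, counted from the separated molecules, by 3.1 kcal/mol; both barriers are in electronic energy in the gas phase.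

There remains the far end of the path, where the new ring stands closed. The step has a reaction energy of -21.8 kcal/mol between the minima at the two ends of the path, in electronic energy at ωB97M-V/def2-TZVP//B3LYP-D3(BJ)/def2-SVP in the gas phase. It shows a reaction energy of -13.6 kcal/mol between the minima at the two ends of the path, in electronic energy at B3LYP-D3(BJ)/def2-SVP in the gas phase.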